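`Fc1c[n:4][c:3]([N:9]=[N+:8]=[N-:5])s1>>Fc1c[n:4]2[n:5][n:8][n:9][c:3]2s1`

`COC(=O)c1c[n:4][c:3]([N:9]=[N+:8]=[N-:5])s1>>COC(=O)c1c[n:4]2[c:3](s1)[n:9][n:8][n:5]2`

Taken from left to right as drawn, each of the two reactions is an azide-tetrazole ring closure.

Both reactions share one drawn change at one set of labelled atoms, and the fluoro member and the methoxycarbonyl member can be described in a single account. On the left-hand side of each stands a five-membered thiazole ring made up of sulfur, C3, N4 and two further carbons. An open azide chain is attached to C3 through N9 and runs from N9 to N8 to N5, with a positive formal charge on N8 and a negative one on N5. On the right-hand side of each stands a fused bicycle. It has one bond that the left-hand side lacks: N4-N5 forms and closes a new five-membered ring of C3, N4, N5, N8 and N9, fused to the thiazole ring along C3-N4. No drawn bond between these atoms is gone; the two formal charges are. The one changed group is a fluorine atom in the fluoro member and a methoxycarbonyl group in the methoxycarbonyl member. On both sides of each reaction it stands on the ring carbon bonded to sulfur. Sulfur separates that carbon from C3, and a further ring carbon separates it from N4. The group thus sits further off, neither on an atom whose bonds change nor next to one.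

The same structures, those optimised at B3LYP-D3(BJ)/def2-SVP, are used at both levels; two reaction energies within 1.0 kcal/mol of each other are too close to call; otherwise the more negative one is named as the lower; the reaction energies compared are electronic ones, for the gas phase; both reaction energies are defined alike: the difference between the reactant and the product, each at its lowest located minimum, with the left-hand side subtracted.

At B3LYP/def2-SVP the reaction energy of the fluoro member is 7.5 kcal/mol and that of the methoxycarbonyl member 8.6 kcal/mol: the fluoro member is lower in reaction energy by 1.1 kcal/mol.

The fluoro member's reaction energy at B3LYP-D3(BJ)/def2-SVP amounts to 6.6 kcal/mol, the methoxycarbonyl member's to 7.6 kcal/mol; neither is named as the lower, since 1.0 kcal/mol is too close to call.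

The difference, the methoxycarbonyl member's reaction energy less the fluoro member's, is what a formal exchange would cost or give: the methoxycarbonyl member's reaction forwards together with the fluoro member's backwards.

Putting B3LYP-D3(BJ)/def2-SVP in place of B3LYP/def2-SVP shifts the fluoro member's reaction energy by -0.9 kcal/mol and the methoxycarbonyl member's by -1.0 kcal/mol; the difference was +1.1 kcal/mol and becomes +1.0 kcal/mol: a change of 0.1 kcal/mol.

Within the class (447 counted pairs from 391 reactions), one reaction energy shifts by 0.7 kcal/mol and a pair's difference by 0.1 kcal/mol (median sizes); in eight pairs out of ten the difference changes by 0.1 kcal/mol at most; ranking is possible at B3LYP/def2-SVP for 166 pairs: at B3LYP-D3(BJ)/def2-SVP the ranking comes out the same in 159, opposite in none, too close to call in 7; this pair was itself counted for the class.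

On a further pair from this class, the difference at B3LYP/def2-SVP serves as the estimate at B3LYP-D3(BJ)/def2-SVP, to within 0.1 kcal/mol eight times out of ten; the ranking is kept in 159 of 166 ranked pairs; single reaction energies are shifted at least twice as much, 0.7 kcal/mol against 0.1 kcal/mol in the median; agreement between the two settings is counted; the accuracy of either level is a separate matter.

Held against that rule, this pair's difference changes by 0.1 kcal/mol, within the rule's 0.1 kcal/mol; the fluoro member lies lower at B3LYP/def2-SVP, while at B3LYP-D3(BJ)/def2-SVP no lower member can be named.

How often such an estimate holds was counted on some computed cases of the class; for further cases it may hold less often.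

With the geometries unchanged, a better level, ωB97M-V/def2-TZVP, gives reaction energies of -0.6 kcal/mol for the fluoro member and +0.8 kcal/mol for the methoxycarbonyl member.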